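`[cH:1]1cccc2cc[cH:6][c:9](-[c:5]3[cH:10]n(CC)c[c:4]3[C@H:2](c3c(cc(cc3)Cl)Cl)n3cncc3)[c:7]21`

The moving part is the bond C9-C5, the single link between a naphthalene and a pyrrole ring in `[cH:1]1cccc2cc[cH:6][c:9](-[c:5]3[cH:10]n(CC)c[c:4]3[C@H:2](c3c(cc(cc3)Cl)Cl)n3cncc3)[c:7]21`. The step is the passage of two linked aromatic rings through a common plane. Start and end share one drawing, with every bond kept and only the turn about this link at issue. The pyrrole carries an ethyl group on its nitrogen, and C10 lies between that nitrogen and C5. Behind the geometries and energies stands OrbMol v2, which is a neural network potential. The naphthalene is joined through C9, and its second ring carries H1 on the carbon attached to C7, pointing toward the link. Around C9-C5, C7 belongs to a fused ring, C6 bears a hydrogen, C4 bears a branched alkyl carbon and C10 bears a hydrogen. The branch on C4 carries H2, an imidazole ring joined through nitrogen, and a phenyl ring with chlorine atoms on the carbons ortho and para to its attachment. This branch carbon is a stereocentre, and its drawn configuration stays in place throughout.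

The drawing leaves several matters open. How far do the rings stand from one plane at each minimum, and how far do they turn at the saddle point? Which hydrogens meet on each edge, and at what distance? Does the angle at C9 open, and does the link itself stretch? What does the passage cost, and do the two minima lie level?

Going through the plane brings C7 past C10 and C6 past C4. The twist about C9-C5 goes from about 65° through 5° at the saddle point to about 70°. The torsion C7-C9-C5-C4 measures 171° at the saddle point. Where C7 passes C10, H1···H10 closes to 1.72 Å at the saddle. On the edge where C6 faces C4, the closest contact at the transition state is H6···H2 at 1.87 Å. The framework around the link gives the next readings. The angle C7-C9-C5 is 120° at the start, 125° in the transition state and 121° at the end. At the saddle point C9-C5 reads 1.49 Å; it is 1.48 Å at the start and 1.48 Å at the end. The potential imitates ωB97M-V/def2-TZVPD. The energies complete the account of this route. Gas-phase electronic energy is meant, counted from the first minimum. The passage climbs over a 12.7 kcal/mol barrier. The barrier comes from one initial conformer. The end lies at 0.1 kcal/mol against the start, which counts as level. The passage with C7 facing C4 was not computed.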